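Notes to self on the ring closure of `C[N-:3][N+:1]#[C:8]C(F)(F)F` with `C[Se][CH:5]=[CH2:4]`, giving `C[Se][C@@H:5]1[C:8](C(F)(F)F)=[N:1][N:3](C)[CH2:4]1`.

Start with who sits where. In the first molecule C8 carries the trifluoromethyl group and is triply bonded to N1, which bears the formal positive charge. N1 is bonded to N3, which bears the formal negative charge and a methyl group. In the second molecule C5 carries the methylselanyl group and one hydrogen, while C4 is a plain methylene end. C5 and C4 are joined by a double bond.

Now the bookkeeping from the drawings. C8-C5 forms and N3-C4 forms, two new bonds. C8-N1 drops to a double bond. C5-C4 drops to a single bond. The product ring contains five atoms: C5, C8, N1, N3 and C4. In the product the carbon with the selenium group is the direct neighbour of the carbon with the trifluoromethyl group, and the methylene carbon is attached to the nitrogen with the methyl group. The reacting atoms at the transition state also make up a ring of five.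

Questions to carry along the path. How long are the two forming contacts at the start of the stretch, and what is the energy there? How high is the barrier, and where along the stretch does the transition state lie? Do the two new bonds change one after the other or side by side?

Two conventions are needed from here on. On energies: unless something else is named, an energy here is an electronic energy at B3LYP-D3(BJ)/def2-SVP in the gas phase, and a barrier is counted from the complex of the two partners. On bonding: by bond order is meant the Wiberg bond order in the IAO basis, by charge the IAO charge.

Reactant end, with an eye on the two contacts that are to close the ring: at 1% of the stretch of the path in which the bonds change the electronic energy at B3LYP-D3(BJ)/def2-SVP in the gas phase is 5.0 kcal/mol above the complex of the two partners, with C8-C5 at 2.71 Å (bond order 0.06), N3-C4 at 2.76 Å (0.05).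

Next thing to look for is the top of the profile. The calculation finds a barrier of 8.7 kcal/mol in electronic energy above the complex of the two partners at B3LYP-D3(BJ)/def2-SVP in the gas phase. On the same geometries the second method yields a barrier of 11.3 kcal/mol in electronic energy above the complex of the two partners at ωB97M-V/def2-TZVP//B3LYP-D3(BJ)/def2-SVP in the gas phase. As for its place, the transition state comes at 36% of the stretch of the path in which the bonds change, and judged by how far the bond changes have come, the transition state is early.

Then a point beyond the top, again watching both contacts and their bond orders side by side: at 49% of the stretch of the path in which the bonds change the electronic energy at B3LYP-D3(BJ)/def2-SVP in the gas phase is 6.6 kcal/mol above the complex of the two partners, with C8-C5 at 2.20 Å (bond order 0.42), N3-C4 at 2.22 Å (0.39).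

That leaves the question of sequence for the two new bonds. For the profile as a whole, the path runs in one stage. Followed over the whole stretch, along the path C8-C5 and N3-C4 change together.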